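`C/[CH:9]=[CH:7]/[CH:4]=[CH2:2].N#C/[CH:3]=[CH:1]/C#N`

What does putting an ethylthio group in place of the methyl group do to this cycloaddition?

Let us take it patiently and begin with the drawings. Look at C9, the end of the diene that carries the varied group: methyl in one member, ethylthio in the other, attached through its sulfur. C2, at the opposite end of the diene, is a bare methylene end. On the alkene, C1 and C3 each bear a cyano group. The methyl member is drawn as `C/[CH:9]=[CH:7]/[CH:4]=[CH2:2].N#C/[CH:3]=[CH:1]/C#N>>C[C@H:9]1[CH:7]=[CH:4][CH2:2][C@@H:3](C#N)[C@@H:1]1C#N`. The ethylthio member is drawn as `CCS/[CH:9]=[CH:7]/[CH:4]=[CH2:2].N#C/[CH:3]=[CH:1]/C#N>>CCS[C@@H:9]1[CH:7]=[CH:4][CH2:2][C@H:3](C#N)[C@H:1]1C#N`.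

The change therefore sits directly on an atom that gains a bond. C9-C1 forms, and C2-C3 forms too. Along the old chains, C4-C7 rises to a double bond, C2-C4 drops to a single bond, C7-C9 drops to a single bond and C3-C1 drops to a single bond.

Now, what would one expect from these structures alone? The forecaster pictured an electron-rich diene adding across a strongly electron-poor alkene. The forecaster reasoned that the sulfur lone pair would conjugate into the diene and raise its frontier orbital strongly. The forecaster thought a methyl group would donate only weakly. The forecaster expected the lower barrier for the ethylthio member. The forecaster judged the size of the gap from what swapping a weak alkyl donor for a strong heteroatom donor should bring.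

The level is ωB97M-V/def2-TZVP//B3LYP-D3(BJ)/def2-SVP in the gas phase and the energies are given in electronic energy, unless something else is named; a barrier is counted from the separated molecules. On the direction, the blind forecast that the ethylthio member would have the lower barrier holds: the barrier in electronic energy above the separated molecules at ωB97M-V/def2-TZVP//B3LYP-D3(BJ)/def2-SVP in the gas phase for the methyl member, 14.6 kcal/mol, is higher than that for the ethylthio member, 13.2 kcal/mol. The blind forecast of 3.0 kcal/mol for the gap by which the ethylthio member would lie below the other, both barriers taken in electronic energy above the separated molecules at ωB97M-V/def2-TZVP//B3LYP-D3(BJ)/def2-SVP in the gas phase, came out 1.6 kcal/mol too large, which counts as a hit. From the methyl member to the ethylthio member, the barrier in electronic energy above the separated molecules at ωB97M-V/def2-TZVP//B3LYP-D3(BJ)/def2-SVP in the gas phase of the ethylthio member lies 1.4 kcal/mol below that of the methyl member.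

Let us now look inside each transition state, where the reacting atoms form a ring of six atoms. By bond order is meant the Wiberg bond order in the IAO basis, by charge the IAO charge, at B3LYP-D3(BJ)/def2-SVP. The varied group stands on C9. The next bond to ask about is C9-C1. At the transition state of the ethylthio member, C2-C3 is further along than C9-C1. How evenly do the two new bonds change? The synchronicity at the transition state of the methyl member, 0.87, is larger than that at the transition state of the ethylthio member, 0.68. The transition state is early in both members, and the two members are about the same in the mean share of their change in bond order that the two forming bonds have made, the charge on C2 and the charge on C3, all at the transition state.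

Now take the two atoms of the bond that the varied group's carbon makes. The charge on C9 at the transition state of the ethylthio member, -0.21 e, is more negative than that at the transition state of the methyl member, -0.06 e. On its partner atom, the charge on C1 at the transition state of the ethylthio member, -0.22 e, is more negative than that at the transition state of the methyl member, -0.19 e.

The step ends in the ring products, and the reaction energy in electronic energy between the separate, relaxed molecules of the two sides at ωB97M-V/def2-TZVP//B3LYP-D3(BJ)/def2-SVP in the gas phase for the methyl member, -47.2 kcal/mol, is lower than that for the ethylthio member, -45.1 kcal/mol. One more pair of barriers is worth your eye, from the method used for the geometries: the barrier in electronic energy above the separated molecules at B3LYP-D3(BJ)/def2-SVP in the gas phase for the methyl member, 9.2 kcal/mol, is higher than that for the ethylthio member, 6.5 kcal/mol.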